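`C[C:4](=[O:9])[N-:6][N+:3]#[C:2]c1ccoc1`

Read along the reactant from one end, the chain runs O9, C4, N6, N3, C2. O9 is the carbonyl oxygen, double-bonded to C4, and C4 also carries a methyl group. C4 is joined by a single bond to N6, which bears the formal negative charge. Next to it stands N3, with the formal positive charge, and N3 is joined by a triple bond to C2. C2 carries a furan ring, attached through a ring carbon that is not next to the ring oxygen. The reaction as drawn is `C[C:4](=[O:9])[N-:6][N+:3]#[C:2]c1ccoc1>>C[c:4]1[o:9][c:2](-c2ccoc2)[n:3][n:6]1`. As drawn, from left to right, this step is a ring closure of an N-acyl nitrile imine to a 1,3,4-oxadiazole.

The drawing demands one new bond, C2-O9, which joins the two ends of the chain: the carbonyl oxygen and the carbon that bears the furan ring. The reactant and the product hold the same atoms. In the product the oxadiazole is a five-membered ring of two carbons, two nitrogens and one oxygen, with the methyl group on one ring carbon and the furan ring on the other. The bond orders are of Wiberg's kind, in the IAO basis. The remaining changes lie in bonds that are already there. C4-O9 drops to a single bond. N6-C4 rises to a double bond. C2-N3, a triple bond in the reactant, is drawn as a double bond in the ring. The formal charges on the two nitrogens are gone in the product. Along the path the bonds change in one stage. The bond to follow along the path is C2-O9.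

Energies are given in electronic energy at B3LYP-D3(BJ)/def2-SVP in the gas phase, unless something else is named, and a barrier is counted from the minimum at the reactant end of the path. Where does the transition state lie? The transition state lies at 27% of the stretch of the path in which the bonds change. How high is the barrier? The calculation gives a barrier in electronic energy above the minimum at the reactant end of the path at B3LYP-D3(BJ)/def2-SVP in the gas phase that comes to 6.3 kcal/mol. Beside it stands a barrier in electronic energy above the minimum at the reactant end of the path at ωB97M-V/def2-TZVP//B3LYP-D3(BJ)/def2-SVP in the gas phase that comes to 4.1 kcal/mol. Look at C2 and O9: at 27% of the stretch of the path in which the bonds change the electronic energy at B3LYP-D3(BJ)/def2-SVP in the gas phase is 6.3 kcal/mol above the minimum at the reactant end of the path, with C2-O9 at 2.33 Å (bond order 0.20). How far has the bond change come at the transition state? Judged by how far the bond change has come at the transition state, 15% (under 40% early, over 60% late), the transition state is early; the per cent of the stretch says where it lies on the way, which is another measure. At what point of the stretch does the change in C2-O9 reach its midpoint? C2-O9 is half changed at 63% of the stretch of the path in which the bonds change. Look again at C2 and O9: at 96% of the stretch of the path in which the bonds change the electronic energy at B3LYP-D3(BJ)/def2-SVP in the gas phase is 22.4 kcal/mol below the minimum at the reactant end of the path, with C2-O9 at 1.47 Å (bond order 0.98). At 96% of that stretch the path is not yet at its end: the energy there lies 11.0 kcal/mol above the minimum at the product end of the path. The step as a whole has a -33.4 kcal/mol reaction energy in electronic energy between the minima at the two ends of the path at B3LYP-D3(BJ)/def2-SVP in the gas phase. B3LYP-D3(BJ)/def2-SVP puts this step's reaction energy too high: on the same geometries ωB97M-V/def2-TZVP gives -42.6 kcal/mol.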